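I start with what is drawn. One molecule is `C[C:1]#[N+:3][O-:5]`. C1 carries a methyl group and is triply bonded to N3. N3 bears a formal positive charge, and O5 beside it a formal negative one. The other molecule is `COC[CH:4]=[CH2:9]`. C9 is a bare methylene end. C4 holds one hydrogen and a methylene group that leads on to a methoxy group.

Now the product, `COC[C@H:4]1[O:5][N:3]=[C:1](C)[CH2:9]1`. I read the ring atom by atom: C4, O5, N3, C1, C9, and back to C4. Five atoms, so a five-membered ring as drawn. The methyl group is still on C1. The methoxymethyl arm is still on C4, next to the ring oxygen.

Which bonds must change? C1-C9 forms. O5-C4 forms. That makes two new bonds. C1-N3 drops to a double bond. C9-C4 drops to a single bond. The formal charges on N3 and O5 are gone in the product. At the saddle point the reacting atoms form a ring of five atoms.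

The saddle point and the minima on both sides were optimised at B3LYP-D3(BJ)/def2-SVP. Every other level is a single point on those geometries. I fix that before I go on.

What is open? How high is the barrier at the geometry's own level? What does each of the other levels give for it? What does each give for the reaction energy? By how much does each barrier differ from that of the geometry's own level?

I need a convention before any energy: what follows is electronic energy at B3LYP-D3(BJ)/def2-SVP in the gas phase wherever nothing else is named, with each barrier counted from the separated molecules.

The barriers come now. In the calculation, on the geometries optimised at B3LYP-D3(BJ)/def2-SVP, the saddle point's and those of the minima on both sides, the barrier in electronic energy above the separated molecules in the gas phase comes to 9.4 kcal/mol at B3LYP-D3(BJ)/def2-SVP, 15.6 kcal/mol at B3LYP/def2-SVP, 16.8 kcal/mol at M06-2X/def2-TZVP, 11.8 kcal/mol at PBE0-D3(BJ)/def2-TZVP, 14.2 kcal/mol at ωB97M-V/def2-TZVP and 15.8 kcal/mol at ωB97X-D/def2-TZVP.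

Next the reaction energies, in a paragraph of their own. The geometry's own level yields a -45.9 kcal/mol reaction energy in electronic energy between the separate, relaxed molecules of the two sides at B3LYP-D3(BJ)/def2-SVP in the gas phase. Beside it stands a -39.5 kcal/mol reaction energy in electronic energy between the separate, relaxed molecules of the two sides at B3LYP/def2-SVP//B3LYP-D3(BJ)/def2-SVP in the gas phase. Then I note a -47.4 kcal/mol reaction energy in electronic energy between the separate, relaxed molecules of the two sides at M06-2X/def2-TZVP//B3LYP-D3(BJ)/def2-SVP in the gas phase. Next comes a -49.0 kcal/mol reaction energy in electronic energy between the separate, relaxed molecules of the two sides at PBE0-D3(BJ)/def2-TZVP//B3LYP-D3(BJ)/def2-SVP in the gas phase. The two remaining levels return a -51.2 kcal/mol reaction energy in electronic energy between the separate, relaxed molecules of the two sides at ωB97M-V/def2-TZVP//B3LYP-D3(BJ)/def2-SVP in the gas phase and a -47.3 kcal/mol reaction energy in electronic energy between the separate, relaxed molecules of the two sides at ωB97X-D/def2-TZVP//B3LYP-D3(BJ)/def2-SVP in the gas phase.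

Now the shifts of the barrier, in the same order of levels. Going from B3LYP-D3(BJ)/def2-SVP to B3LYP/def2-SVP//B3LYP-D3(BJ)/def2-SVP, in electronic energy in the gas phase, raises the barrier, counted from the separated molecules, by 6.2 kcal/mol. Going from B3LYP-D3(BJ)/def2-SVP to M06-2X/def2-TZVP//B3LYP-D3(BJ)/def2-SVP, in electronic energy in the gas phase, raises the barrier, counted from the separated molecules, by 7.4 kcal/mol. Going from B3LYP-D3(BJ)/def2-SVP to PBE0-D3(BJ)/def2-TZVP//B3LYP-D3(BJ)/def2-SVP, in electronic energy in the gas phase, raises the barrier, counted from the separated molecules, by 2.4 kcal/mol. Going from B3LYP-D3(BJ)/def2-SVP to ωB97M-V/def2-TZVP//B3LYP-D3(BJ)/def2-SVP, in electronic energy in the gas phase, raises the barrier, counted from the separated molecules, by 4.8 kcal/mol. Going from B3LYP-D3(BJ)/def2-SVP to ωB97X-D/def2-TZVP//B3LYP-D3(BJ)/def2-SVP, in electronic energy in the gas phase, raises the barrier, counted from the separated molecules, by 6.4 kcal/mol.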